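In `c1ccc([C:1]#[N+:7][CH2-:8])cc1.Clc1cccc([C:4]#[CH:5])c1>>Clc1cccc([C:4]2=[CH:5][CH2:8][N:7]=[C:1]2c2ccccc2)c1`, which bonds have to be made and which broken, and what becomes of C1-C4, C8-C5 and C4-C5?

The step drawn here, read from left to right, is a 1,3-dipolar cycloaddition of a nitrile ylide to an alkyne.

Two bonds form: C1-C4 and C8-C5. Each joins a carbon of the ylide to a carbon of the alkyne. No bond breaks outright. C4-C5 is a triple bond in the alkyne and drops to a double bond in the product. C8-N7 is drawn as a single bond on both sides of the arrow.

What does the ylide carry at its reacting atoms? The molecule is `c1ccc([C:1]#[N+:7][CH2-:8])cc1`, a chain that runs from C1 through N7 to C8. C1 bears a phenyl ring and no hydrogen. N7 stands in the middle of the chain, bonded to C1 and C8 alone, and it carries the formal positive charge. C8 is a methylene end with two hydrogens, and it carries the formal negative charge.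

What does the alkyne carry? The molecule is `Clc1cccc([C:4]#[CH:5])c1`. C5 is its open end and bears one hydrogen. C4 bears a phenyl ring, and that ring has a chlorine atom meta to the point where C4 is attached. The chlorine stands on the ring, away from the reacting atoms.

Which end meets which? The carbon with the phenyl ring, C1, bonds to the carbon with the chlorophenyl ring, C4. The methylene end, C8, bonds to the carbon with the hydrogen, C5. The two aryl groups therefore end up on neighbouring atoms.

What ring comes out? The product is `Clc1cccc([C:4]2=[CH:5][CH2:8][N:7]=[C:1]2c2ccccc2)c1`. Going round it from C1, the path passes C4, C5, C8 and N7 and returns to C1, so a five-membered ring closes, made of four carbons and one nitrogen. C5 keeps its hydrogen and C8 keeps both of its hydrogens. N7 bears no hydrogen. The ring has a double bond between C4 and C5 and a second one at the nitrogen, toward the carbon with the phenyl ring. The product is a neutral molecule, and the formal charges of the ylide are gone.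

Counted from the complex of the two partners, the energies are electronic, at B3LYP-D3(BJ)/def2-SVP in the gas phase; how far a bond has come is measured by the share made of its change in Wiberg bond order from end to end of the path.

11.2 kcal/mol is the barrier, -81.7 kcal/mol the reaction energy.

The saddle point has C1-C4 at 2.60 Å (bond order 0.12) and C8-C5 at 2.38 Å (bond order 0.25).

The 69 steps of its class, computed alike, have a median of 17% for how far the two forming bonds have come at the saddle point, and eight of ten lie between 15% and 20%; here it is 18% on the mean: this step lies inside that span.

Up to a reaction energy of -89.7 kcal/mol, their median, these steps make up the more downhill half, with saddle points at a median of 16%; the other half at 19%: in this class the bonds have come less far at the saddle points of the more downhill steps; this step is of the less downhill half.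

Its class beside two others computed alike, in the order of their median reaction energies; each gives that median and the median of how far the bonds have come at the saddle points: this step's class, 69 steps: -89.7 kcal/mol, 17%; a 1,3-dipolar cycloaddition of a nitrile sulfide to an alkene, 701 steps: -34.9 kcal/mol, 27%; a retro-Diels-Alder loss of carbon dioxide from the bicyclic adduct of a 2-pyrone and an alkene, 59 steps: -8.5 kcal/mol, 54%.

In this step's class the bonds have come within 3 points of the class's median in eight of ten or more of the steps: so much to allow for on a next step of the class; less far the more downhill that next step is. At the more reliable ωB97M-V/def2-TZVP the median reaction energy for the 1,3-dipolar cycloaddition of a nitrile sulfide to an alkene would be about -45 kcal/mol in place of -34.9 kcal/mol.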